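`c1cc([CH2:1]/[CH:2]=[CH:9]\[CH:10]=[CH:11]/[CH:4]=[CH2:7])co1`

Notes to self, hydrogen shift along a polyene chain. Start with what the drawing gives. C1 is a methylene carbon. One side of it carries a furan ring, bonded through a ring carbon that has no direct bond to the ring oxygen. The other side carries an open chain of six carbons, and the labels do not run in sequence along it: C2, C9, C10, C11, C4, C7. The double bonds lie at C2-C9, C10-C11 and C4-C7, and C7 is the methylene end of the chain. H1 is one of the two hydrogens on C1.

The step as drawn: `c1cc([CH2:1]/[CH:2]=[CH:9]\[CH:10]=[CH:11]/[CH:4]=[CH2:7])co1>>c1cc(\[CH:1]=[CH:2]/[CH:9]=[CH:10]\[CH:11]=[CH:4]/[CH3:7])co1`.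

The step drawn here, read from left to right, is a [1,7]-sigmatropic hydrogen shift.

So H1-C1 breaks and H1-C7 forms, and C7 ends up in a methyl group. Along the chain, C1-C2, C9-C10 and C11-C4 each rise to a double bond, while C2-C9, C10-C11 and C4-C7 each drop to a single bond.

How high is the barrier for this? And what number does "the barrier" stand for once the kind of energy, the level and the medium change?

Energies are given in electronic energy at ωB97M-V/def2-TZVP//B3LYP-D3(BJ)/def2-SVP in the gas phase, unless something else is named, and a barrier is counted from the reactant at its lowest located minimum. For the bare electronic energy, the calculation finds a barrier of 26.3 kcal/mol in electronic energy above the reactant at its lowest located minimum at ωB97M-V/def2-TZVP//B3LYP-D3(BJ)/def2-SVP in the gas phase.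

Now go through the kinds of energy in turn. Zero-point energy comes in next, which leaves a barrier of 23.8 kcal/mol in electronic energy with zero-point energy above the reactant at its lowest located minimum at ωB97M-V/def2-TZVP//B3LYP-D3(BJ)/def2-SVP in the gas phase. The enthalpy version is a barrier of 22.8 kcal/mol in enthalpy above the reactant at its lowest located minimum at ωB97M-V/def2-TZVP//B3LYP-D3(BJ)/def2-SVP in the gas phase. Moving on to free energy, the saddle point has a barrier of 26.6 kcal/mol in free energy (harmonic, 1 atm) above the reactant at its lowest located minimum at ωB97M-V/def2-TZVP//B3LYP-D3(BJ)/def2-SVP in the gas phase. Switching the standard state gives a barrier of 26.6 kcal/mol in free energy (harmonic, 1 M) above the reactant at its lowest located minimum at ωB97M-V/def2-TZVP//B3LYP-D3(BJ)/def2-SVP in the gas phase.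

The treatment after Grimme gives each vibration an entropy lying between that of a harmonic oscillator and that of a free rotor, closer to the rotor the softer the vibration, while zero-point energy and enthalpy stay harmonic. With that treatment the saddle point has a barrier of 25.5 kcal/mol in free energy (low modes after Grimme, 1 atm) above the reactant at its lowest located minimum at ωB97M-V/def2-TZVP//B3LYP-D3(BJ)/def2-SVP in the gas phase. Switching the standard state here gives a barrier of 25.5 kcal/mol in free energy (low modes after Grimme, 1 M) above the reactant at its lowest located minimum at ωB97M-V/def2-TZVP//B3LYP-D3(BJ)/def2-SVP in the gas phase.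

Next, keep the structures and swap the level. With the saddle point and the minima on both sides kept as optimised at B3LYP-D3(BJ)/def2-SVP, the barrier in electronic energy above the reactant at its lowest located minimum in the gas phase comes to 19.2 kcal/mol at B3LYP-D3(BJ)/def2-SVP, 25.7 kcal/mol at B3LYP/6-31G(d), 23.5 kcal/mol at M06-2X/6-31G(d) and 26.3 kcal/mol at ωB97M-V/def2-TZVP. Each of the other levels can also be held against the one that made the geometries. For the first pair, set against B3LYP-D3(BJ)/def2-SVP, B3LYP/6-31G(d)//B3LYP-D3(BJ)/def2-SVP raises the barrier, counted from the reactant at its lowest located minimum, by 6.5 kcal/mol, both in electronic energy in the gas phase. For the second pair, set against B3LYP-D3(BJ)/def2-SVP, M06-2X/6-31G(d)//B3LYP-D3(BJ)/def2-SVP raises the barrier, counted from the reactant at its lowest located minimum, by 4.3 kcal/mol, both in electronic energy in the gas phase.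

Last comes the medium, with three continuum treatments on hand. In the first, going from the gas phase to a conductor-like polarizable continuum model of toluene at B3LYP-D3(BJ)/def2-SVP, in electronic energy, moves the barrier, counted from the reactant at its lowest located minimum, by 0.6 kcal/mol, which counts as about the same. In the second, going from the gas phase to the SMD (solvation model based on density) continuum model of toluene at B3LYP-D3(BJ)/def2-SVP, in electronic energy, moves the barrier, counted from the reactant at its lowest located minimum, by 0.4 kcal/mol, which counts as about the same. In the third, going from the gas phase to the SMD (solvation model based on density) continuum model of acetonitrile at B3LYP-D3(BJ)/def2-SVP, in electronic energy, moves the barrier, counted from the reactant at its lowest located minimum, by 0.8 kcal/mol, which counts as about the same.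

Where does the step lead? The step shows a -7.4 kcal/mol reaction energy in electronic energy between the minima at the two ends of the path at B3LYP-D3(BJ)/def2-SVP in the gas phase. The step also shows a -4.9 kcal/mol reaction energy in electronic energy between the minima at the two ends of the path at ωB97M-V/def2-TZVP//B3LYP-D3(BJ)/def2-SVP in the gas phase.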